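The reactant `N[C:2](O)([CH3:7])[CH2:6]N[CH:1]=[CH2:5]` can be read from left to right. C2 is a saturated carbon that bears an amino group, a hydroxyl group, the methyl carbon C7 with the hydrogen H7, and the methylene carbon C6. C6 is joined through a nitrogen atom to a vinyl group, whose inner carbon is C1 and whose outer carbon is C5. The products are `N[C:2](O)=[CH2:7]`, in which C2 and C7 share a double bond, and `N1[CH:1]([CH3:5])[CH2:6]1`, a ring of three atoms made of the nitrogen, C1 and C6, with C5 as its methyl group. Four bonds have to be made or lost on the way. C2-C6 breaks and C7-H7 breaks. C6-C1 forms and C5-H7 forms. In the drawn structures C2-C7 rises to a double bond, and C1-C5 drops to a single bond. The reacting atoms C2, C7, H7, C5, C1 and C6 close a ring of six atoms at the transition state.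

What would one say from the structures alone? The forecaster reasoned that a methyl group is a poor giver of hydrogen and that the new small ring would be costly to close. On both counts it expected a very high barrier. The forecaster pictured the hydrogen shift and the cleavage at C2 as the opening events, which should leave an amino enol beside a carbon fragment that has yet to cyclise. Ring closure was expected to come only afterwards, so that the bond of H7 to C5 would change ahead of the bond between C6 and C1. The forecaster concluded that a single saddle would hide a sequence of two stages. It thought that the transition state would be central, since the hydrogen should be in flight there while the ring would still be open.

Two conventions are needed to walk along the computed path: the level is B3LYP-D3(BJ)/def2-SVP in the gas phase and the energies are given in electronic energy, unless something else is named; a barrier is counted from the minimum at the reactant end of the path, and bond orders are Wiberg bond orders in the IAO basis. The place to look in the middle of the climb is the carbon skeleton around C6 on one side and the hydrogen H7 on the other: at 48% of the stretch of the path in which the bonds change the electronic energy at B3LYP-D3(BJ)/def2-SVP in the gas phase is 81.1 kcal/mol above the minimum at the reactant end of the path, with C5-H7 at 1.96 Å (bond order 0.07), C6-C1 at 1.93 Å (0.28), C7-H7 at 1.11 Å (0.87), C2-C6 at 2.34 Å (0.47). The next thing to locate is the summit, and the transition state lies at 66% of the stretch of the path in which the bonds change. Its height is a barrier in electronic energy above the minimum at the reactant end of the path at B3LYP-D3(BJ)/def2-SVP in the gas phase that comes to 88.0 kcal/mol. A single-point energy on the same geometry yields a barrier in electronic energy above the minimum at the reactant end of the path at ωB97M-V/def2-TZVP//B3LYP-D3(BJ)/def2-SVP in the gas phase that comes to 95.3 kcal/mol. On the height of the saddle, the blind forecast of 72.0 kcal/mol for the barrier in electronic energy above the minimum at the reactant end of the path at B3LYP-D3(BJ)/def2-SVP in the gas phase lies 16.0 kcal/mol under the calculated value. As to where the saddle stands among the bond changes, the blind forecast that the transition state would be central holds: judged by how far the bond changes have come, the transition state is central.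

What remains is the fate of H7 and of the two fragments at the product end of the stretch, where at 100% of the stretch of the path in which the bonds change the electronic energy at B3LYP-D3(BJ)/def2-SVP in the gas phase is 49.0 kcal/mol above the minimum at the reactant end of the path, with C5-H7 at 1.10 Å (bond order 0.88), C6-C1 at 1.55 Å (0.95), C7-H7 at 1.88 Å (0.07), C2-C6 at 2.61 Å (0.02). For the two bonds to the migrating hydrogen, along the path C7-H7 and C5-H7 change together. With respect to the skeleton, along the path C7-H7 lags behind C2-C6. The blind forecast that C5-H7 would change before C6-C1 along the path has the numbers leaning against it: they put C6-C1 ahead, though not by enough on every measure for a firm call. Concerning the overall form of the path, the forecast that the path would run in two stages does not hold: the path runs in one stage.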